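Question: for the addition of `C=CC` to `C=CN=C=N` giving `[H]/N=C(/N=C\C)C(=C)C`, how high is the barrier, how long are the two bonds to the moving hydrogen at the saddle point, and what does the transition state look like?

The forecaster could see the drawn structures, the list of bonds that change, and the method and medium that were to be used. It could see no energy, no length and no bond order. With labels the reaction reads `C=[CH:7]C.N=[C:1]=[N:5][CH:9]=[CH2:6]>>[H]/N=[C:1](/[N:5]=[CH:9]\[CH3:6])[C:7](=C)C`. In the reactants H7 sits on C7, the middle carbon of the three-carbon alkene, which also bears the methyl group. C1 is the central carbon of the cumulated unit, bonded to N5, and N5 carries the vinyl group made of C9 and C6. In the product C7-H7 is lost, C1-C7 is a new bond, and C6-H7 is a new bond that turns C6 into a methyl carbon. As drawn, C1-N5 drops to a single bond, C9-N5 rises to a double bond, and C6-C9 drops to a single bond. The reacting atoms C1, N5, C9, C6, H7 and C7 form a ring of six atoms at the transition state.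

Now the forecast. The forecaster reasoned that the hydrogen comes from a vinylic carbon rather than an allylic one, and that the alkene double bond would take hardly any part. It thought that this bond to hydrogen would be strong and poorly aligned for the transfer. The forecaster argued that C7 would have to build its bond to C1 from the orbital it is giving up. The barrier was therefore expected to lie above that of an ordinary ene reaction. The forecaster judged that an electrophilic C1 and a nucleophilic C6 should bring the height down somewhat. For the geometry, the forecaster assumed that a hydrogen handed from one carbon to another would sit roughly between the two. It expected energy to be released, and it reasoned that C7 would need to approach C1 before the hydrogen could leave. The forecaster concluded that C7-H7 should be stretched and that the C6-H7 contact should be slightly the longer of the two. The transition state was expected to be central.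

The energies are electronic energies at B3LYP-D3/TZVP in the gas phase, each side as the set optimised it, each molecule on its own: the energies and the saddle point come from the RGD1 data set, which assigned the saddle point to this reaction with a trained classifier and reports no path followed from it at a DFT level. Ours are the bond orders (Wiberg, IAO basis) and the IAO charges, at B3LYP-D3(BJ)/def2-SVP on the set's geometries.

The geometry of the six-atom ring comes next. The optimised saddle point has C7-H7 at 1.23 Å at the transition state. The forecast of 1.38 Å for C7-H7 was 0.15 Å too long, which counts as a hit. On the receiving side of H7, the same structure shows C6-H7 at 1.65 Å. For this contact, the forecast of 1.45 Å for C6-H7 was 0.20 Å too short. The carbon-carbon contact stands with C1-C7 at 1.78 Å.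

The bond orders say how much each bond has changed in this one picture. For the two bonds to hydrogen: C7-H7 has made 36% of its change in bond order, and C6-H7 has made 28% of its change in bond order. For the new carbon-carbon bond, C1-C7 has made 63% of its change in bond order. C1-C7 is further along than C6-H7 at the transition state, and C1-C7 is further along than C7-H7 at the transition state. Over all three, the three forming and breaking bonds have made 42% of their change in bond order on average at the transition state. As to the look of the transition state, the blind forecast that the transition state would be central holds: the saddle point is central.

The energies close the answer. The calculation finds a reaction energy of -22.0 kcal/mol. The way back has a reverse barrier of 65.7 kcal/mol above the product. In the forward direction the saddle point stands at a barrier of 43.7 kcal/mol above the separate reactants. The blind forecast of 58.0 kcal/mol for the barrier was 14.3 kcal/mol too high.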